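Note to self, the step as drawn: `C1C(=O)N(C2CCCC2)CCN1C(c1[c:1](n2c(csc2n1)CC(C)C)[Cl:5])=O.c1[n-:2]ccc1>>c12nc([c:1](n2c(CC(C)C)cs1)-[n:2]1cccc1)C(=O)N1CCN(C(C1)=O)C1CCCC1.[Cl-:5]`. The forecaster's first thought on these structures was that the ring should be a poor electrophile. The forecaster argued that the lone pair of the bridgehead nitrogen beside C1 would donate into an electron-rich five-membered ring. Some help should come from the neighbouring carboxamide carbonyl and the pyridine-like ring nitrogen, which the forecaster thought might carry part of the incoming negative charge, mistakenly in the nitrogen's case, since of the two only the carbonyl can take up that charge by resonance after attack at C1. That help was expected to be moderate. The forecaster pictured a single displacement with one transition state. The pyrrolide should be a weak, soft nucleophile, since its charge would be spread over its ring. Chloride would be the much better anion, and that was expected to help only partly. Attractive contacts between the two partners would also have to be partly given up. The forecaster concluded that all of this would go into the barrier.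

For the geometry, C1-N2 was expected to be clearly formed at the transition state but longer than a normal single bond. The forecaster reasoned that C1-Cl5 would be noticeably stretched because the electron-rich ring could not hold the charge. It also reasoned that chloride would begin to leave as the nitrogen arrived.

Back to the drawing: Cl5 sits on C1 of the substrate, and N2 carries the formal negative charge of the pyrrolide. C1-N2 forms and C1-Cl5 breaks.

In kind, the step is an attack of an anionic nucleophile at an aromatic carbon that bears a halogen.

Behind structures and energies stands OrbMol v2, which is a neural network potential.

Barriers count from the complex of both partners, as gas-phase electronic energy.

First question, how high: the calculation arrives at a barrier that comes to 15.5 kcal/mol. The blind forecast of 22.0 kcal/mol for the barrier proved 6.5 kcal/mol too high. For the overall step, the calculated figure is a reaction energy that comes to -34.5 kcal/mol between the path's two minima, with the products still together as one complex. Only one starting conformer and arrangement of the partners was followed.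

Now the two bonds, one at a time. Charges and Wiberg bond orders are those of GFN2-xTB. The saddle point has C1-N2 measuring 1.99 Å in the transition state. The guess of 1.85 Å for C1-N2 lay 0.14 Å too short. The same structure shows C1-N2 with a bond order of 0.37. On the product side there is C1-N2 measuring 1.39 Å at the product end.

The carbon-chlorine bond comes next. The reactant side has C1-Cl5 at 1.70 Å at the start of the path. The saddle point shows C1-Cl5 with a bond order of 0.94 at the transition state, with C1-Cl5 at 1.75 Å at the saddle. The forecast of 2.05 Å for C1-Cl5 lay 0.30 Å too long. The potential approximates ωB97M-V in def2-TZVPD. To agree with DFT on similar steps, the energy of the saddle point was lowered by three tenths of a kcal/mol.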